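Look at what sits on the reacting atoms. Dimethylketene, `C[C:5](C)=[C:6]=O`, has two methyl groups on C5, and C5 is double-bonded to C6. C6 also carries a doubly bonded oxygen of its own, an atom without a label. Ketene itself, `C=[C:1]=[O:4]`, has a plain methylene end double-bonded to C1, and C1 is double-bonded to O4. Both molecules share the same backbone: carbon, carbon, oxygen, joined by two double bonds. Apart from the methylene end on C1, the two methyl groups are the only carbon groups on any reacting atom.

The reaction joins the two molecules at two places. The new bond C5-C1 forms between the carbon with the methyl groups and the middle carbon of ketene, and the new bond C6-O4 forms between the middle carbon of dimethylketene and the oxygen of ketene. In the same step, C5-C6 drops to a single bond and C1-O4 drops to a single bond. Neither of these two is lost; each stays on as a ring bond.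

The product is `C=[C:1]1[O:4][C:6](=O)[C:5]1(C)C`, and every atom of both molecules ends up in it. It has a four-membered ring. Going round that ring, the atoms run C1, O4, C6, C5 and back to C1. The two methyl groups stay on C5, which is now a ring carbon bonded to four carbons. The methylene end stays double-bonded to C1, outside the ring. C6 keeps its doubly bonded oxygen, also outside the ring, and with O4 beside it this makes a cyclic ester. The oxygen of ketene ends up inside the ring, and the oxygen of dimethylketene outside it. The two starting molecules hold four double bonds between them, and the product holds two.

44 reactions that we have computed ourselves make up a card of this reaction's class: each, as drawn, a [2+2] cycloaddition of two ketenes to a 4-alkylidene beta-lactone (the diketene type), each with a path that joins its two ends; all of them pair ketene or a monosubstituted ketene with a disubstituted ketene, and have 8 to 10 non-hydrogen atoms in all. Energies are electronic energies at ωB97M-V/def2-TZVP//B3LYP-D3(BJ)/def2-SVP in the gas phase; a barrier counts from the separated molecules. On the card the middle eight tenths of the barriers run from 9.5 kcal/mol to 20.2 kcal/mol, around a median of 15.7 kcal/mol. As an estimate for a member left out, the median of the others has a mean absolute error of 3.5 kcal/mol; for 43% of the members it lies within two kcal/mol. This reaction's own estimate, made without it, is 15.5 kcal/mol. Calculated, the barrier is 18.2 kcal/mol. Against the card's middle eight tenths this barrier lies inside the span. The estimate missed by 2.7 kcal/mol, too low; that is smaller than the card's mean error of 3.5 kcal/mol. At the saddle point, for C5-C1 the card's middle eight tenths run from 1.63 Å to 2.05 Å, the card's estimate is 1.92 Å, the calculated length 1.71 Å; for C6-O4 the card's middle eight tenths run from 2.18 Å to 2.51 Å, the card's estimate is 2.42 Å, the calculated length 2.40 Å. By how far its bonds have changed, this is an early transition state.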